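Let us put the step on the board: `C1CC1[C:8]([CH:4]=[CH2:3])=[CH2:6].COC(=O)C[CH:9]=[O:7]>>COC(=O)C[C@H:9]1[CH2:3][CH:4]=[C:8](C2CC2)[CH2:6][O:7]1`. We read the drawing outward from the reacting atoms. C8 carries the cyclopropyl group and stands between C4 and the methylene end C6, while C3 is the other methylene end, bonded to C4. In the second molecule, C9 is the aldehyde carbon, double-bonded to O7, and next to C9 stands a methylene group that leads on to the ester group.

The step drawn here, read from left to right, is a hetero-Diels-Alder reaction of a diene with a heterodienophile.

Two bonds form, C3-C9 and C6-O7, and they close a six-membered ring in the product: O7, C9, C3, C4, C8, C6. C3-C4 and C8-C6 drop to single bonds, C4-C8 rises to a double bond, and C9-O7 drops to a single bond. The transition state is endo, and at it the reacting atoms form a ring of six atoms. We have the saddle point and the minima on both sides optimised at B3LYP-D3(BJ)/def2-SVP, and every other level we bring in is a single point on those geometries.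

How high is this saddle point, then, and how far does that number differ from one level to the next? And what becomes of the reaction energy?

What follows is electronic energy at B3LYP-D3(BJ)/def2-SVP in the gas phase, with each barrier counted from the separated molecules, wherever nothing else is named.

We start with the shifts, taking one level at a time. Going from B3LYP-D3(BJ)/def2-SVP to M06-2X/6-31G(d)//B3LYP-D3(BJ)/def2-SVP, in electronic energy in the gas phase, raises the barrier, counted from the separated molecules, by 2.5 kcal/mol. Next on the board, going from B3LYP-D3(BJ)/def2-SVP to PBE0-D3(BJ)/def2-SVP//B3LYP-D3(BJ)/def2-SVP, in electronic energy in the gas phase, lowers the barrier, counted from the separated molecules, by 1.7 kcal/mol. Staying with that functional and changing the basis set, going from B3LYP-D3(BJ)/def2-SVP to PBE0-D3(BJ)/def2-TZVP//B3LYP-D3(BJ)/def2-SVP, in electronic energy in the gas phase, raises the barrier, counted from the separated molecules, by 1.3 kcal/mol. And for the remaining level, going from B3LYP-D3(BJ)/def2-SVP to ωB97M-V/def2-TZVP//B3LYP-D3(BJ)/def2-SVP, in electronic energy in the gas phase, raises the barrier, counted from the separated molecules, by 6.3 kcal/mol.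

Now for the barriers themselves, beginning at the level of the geometry. In the calculation, the barrier in electronic energy above the separated molecules in the gas phase, always with the saddle point and the minima on both sides as optimised at B3LYP-D3(BJ)/def2-SVP, comes to 17.3 kcal/mol at B3LYP-D3(BJ)/def2-SVP, 19.8 kcal/mol at M06-2X/6-31G(d), 15.6 kcal/mol at PBE0-D3(BJ)/def2-SVP, 18.6 kcal/mol at PBE0-D3(BJ)/def2-TZVP and 23.6 kcal/mol at ωB97M-V/def2-TZVP.

Now we turn to the two ends of the step, the product against the starting molecules. The step as a whole comes out with a -30.4 kcal/mol reaction energy in electronic energy between the separate, relaxed molecules of the two sides at B3LYP-D3(BJ)/def2-SVP in the gas phase. Next on the board we write a -36.1 kcal/mol reaction energy in electronic energy between the separate, relaxed molecules of the two sides at M06-2X/6-31G(d)//B3LYP-D3(BJ)/def2-SVP in the gas phase. Then comes a -39.0 kcal/mol reaction energy in electronic energy between the separate, relaxed molecules of the two sides at PBE0-D3(BJ)/def2-SVP//B3LYP-D3(BJ)/def2-SVP in the gas phase. Beneath it we write a -33.6 kcal/mol reaction energy in electronic energy between the separate, relaxed molecules of the two sides at PBE0-D3(BJ)/def2-TZVP//B3LYP-D3(BJ)/def2-SVP in the gas phase. The remaining entry is a -30.6 kcal/mol reaction energy in electronic energy between the separate, relaxed molecules of the two sides at ωB97M-V/def2-TZVP//B3LYP-D3(BJ)/def2-SVP in the gas phase.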